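Draw the two amides side by side: `C#C[C:2](=C)[C:9](=[O:5])[N:6](C)C` and `C=N[C:2](=C)[C:9](=[O:5])[N:6](C)C`. Each is a dimethylamide whose carbonyl carbon C9 hangs on C2, one end of a terminal alkene. C9 carries O5 and the amide nitrogen N6. The only thing that differs is the second group on C2: an ethynyl group in one, a methylideneamino group attached through its nitrogen in the other. With labels, the ethynyl case reads `C#C[C:2](=C)[C:9](=[O:5])[N:6](C)C>>[O+:5]#[C-:9].C#C[C:2](=C)[N:6](C)C`. Between reactant and products C9-C2 breaks, N6-C9 breaks, and N6-C2 forms. C9 and O5 appear on the product side as carbon monoxide, next to an enamine. The varied group therefore sits directly on an atom that gives up one bond and takes on another, and N6, C9 and C2 make up a three-membered ring at the transition state, with O5 outside it.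

From the structures alone, the forecaster reasoned that the electrons of the breaking bond would stay with C9 and that C2 would be left short of electrons as N6 arrives. It thought the ethynyl group would offer C2 no lone pair to draw on. The nitrogen of the methylideneamino group was expected to push its lone pair toward C2 and to stabilise the transition state in that way. The forecaster expected the methylideneamino member to have the lower barrier, and it expected the gap to stay moderate because an imine nitrogen should be a weaker donor than a saturated amine.

A word on conventions: barriers are counted from the reactant as the data set optimised it on its own; unless something else is named they are given in electronic energy, in the gas phase, at B3LYP-D3/TZVP. The energies are the RGD1 data set's own, at B3LYP-D3/TZVP; the set assigned each saddle point to its reaction with a trained classifier and reports no path followed from any of them at a DFT level; bond orders and charges are ours, at B3LYP-D3(BJ)/def2-SVP on the data set's geometries. On which member sits where: the blind forecast that the methylideneamino member would have the lower barrier holds: the barrier in electronic energy at B3LYP-D3/TZVP in the gas phase (above the reactant as the data set optimised it on its own) for the ethynyl member, 94.5 kcal/mol, is higher than that for the methylideneamino member, 92.2 kcal/mol. For the size of the difference, the blind forecast of 3.0 kcal/mol for the gap by which the methylideneamino member would lie below the other, both barriers taken in electronic energy at B3LYP-D3/TZVP in the gas phase (above the reactant as the data set optimised it on its own), came out 0.7 kcal/mol too large, which counts as a hit. Stated directly, the barrier in electronic energy at B3LYP-D3/TZVP in the gas phase (above the reactant as the data set optimised it on its own) of the methylideneamino member lies 2.3 kcal/mol below that of the ethynyl member.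

Now the two saddle points. The changed group stands on C2. The bond to ask about at once is the breaking one at that carbon: C9-C2 at the transition state of the methylideneamino member, 1.97 Å, is longer than that bond at the transition state of the ethynyl member, 1.84 Å. Next comes the new bond to the same carbon, where N6-C2 at the transition state of the ethynyl member, 1.76 Å, is shorter than that bond at the transition state of the methylideneamino member, 1.86 Å. The third side of the ring does not touch C2, and there N6-C9 at the transition state of the ethynyl member, 1.58 Å, and that bond at the transition state of the methylideneamino member, 1.59 Å, are about the same. As to position, the transition state is central in both members. For the products the calculation finds that the reaction energy in electronic energy at B3LYP-D3/TZVP in the gas phase (between the molecules of the two sides, each as the data set optimised it on its own) for the methylideneamino member, 19.4 kcal/mol, is lower than that for the ethynyl member, 20.6 kcal/mol.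

The charges need a definition: bond orders are Wiberg bond orders in the IAO basis and charges are IAO charges, at B3LYP-D3(BJ)/def2-SVP on the data set's geometries. At the carbon bearing the varied group, the charge on C2 at the transition state of the ethynyl member, 0.08 e, is more negative than that at the transition state of the methylideneamino member, 0.17 e. At the migrating nitrogen, the charge on N6 at the transition state of the ethynyl member, -0.08 e, is more positive than that at the transition state of the methylideneamino member, -0.11 e. At the departing carbonyl carbon, the charge on C9 at the transition state of the methylideneamino member, 0.11 e, is more negative than that at the transition state of the ethynyl member, 0.19 e. Which charge goes along with the barrier in this pair?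

In this pair the lower barrier in electronic energy at B3LYP-D3/TZVP in the gas phase goes with the less positive charge on C9 at the transition state.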